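In `COc1cccc[c:8]1[O:3]/[CH:9]=[N:7]/C>>COc1cccc[c:8]1[N:7](C)[CH:9]=[O:3]`, C8-N7 forms and C8-O3 breaks. As drawn, from left to right, this step is a Chapman rearrangement. The reactant `C/[N:7]=[CH:9]/[O:3][c:8]1ccccc1OC` is an aryl formimidate: the benzene ring is attached through its carbon C8 to O3, O3 is singly bonded to C9, and C9 is doubly bonded to N7. C9 carries one hydrogen, and N7 carries a methyl group. C8 is a ring carbon bearing no hydrogen, and the ring carbon next to it bears a methoxy group. The three atoms O3, C9 and N7 form a chain, and C8 passes from one end of that chain to the other. Along the chain, O3-C9 rises to a double bond and C9-N7 drops to a single bond. The product `COc1cccc[c:8]1[N:7](C)[CH:9]=[O:3]` is a formamide: N7 is bonded to the aryl ring through C8, to the methyl group and to C9, and O3 is the carbonyl oxygen on C9. Barriers are told in electronic energy, at B3LYP-D3(BJ)/def2-SVP; a solvent model enters by single points alone, on the geometries optimised in the gas phase; as its zero a barrier has the reactant at its lowest located minimum. From the gas phase to a conductor-like polarizable continuum model of toluene this step's barrier goes from 45.3 kcal/mol to 44.7 kcal/mol: the change of medium shifts the barrier by -0.6 kcal/mol. Among the steps counted for the class, 151 in all, the barrier shifts by a median of -1.1 kcal/mol, in eight of ten steps by -1.9 kcal/mol to -0.6 kcal/mol; this step, itself counted, lies at the upper edge of that span. If a further step of this class is in question, the estimate of the barrier in the conductor-like model of toluene is the value in the gas phase less 1.1 kcal/mol; the margin on that is 0.8 kcal/mol, the farthest that the span runs from its median; the margin tells how well the one medium's barrier can stand in for the other's, nothing on the continuum model's accuracy; with 0.8 kcal/mol of margin on 1.1 kcal/mol, eight cases of ten share the sign of the shift, while its size runs from -1.9 kcal/mol to -0.6 kcal/mol. Carried out on this step, the rule gives 45.3 kcal/mol less 1.1 kcal/mol, that is 44.2 kcal/mol, beside 44.7 kcal/mol computed in the conductor-like model of toluene, so that 0.5 kcal/mol lies between the two, inside the margin; the barrier in the gas phase, left as it is, lies 0.6 kcal/mol from the value computed in the conductor-like model of toluene.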